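How far apart do the two barriers of one saddle point lie for a step of this kind, and what margin do I keep on a further step?

Let us take it slowly and start from the drawing: `CC(=O)[N-:7]/[N+:8](C)=[N:5]/C.C[C:9]([N+](=O)[O-])=[CH2:2]>>CC(=O)[N:7]1[N:8](C)[N:5](C)[CH2:2][C@@:9]1(C)[N+](=O)[O-]`.

The step drawn here, read from left to right, is a 1,3-dipolar cycloaddition of an azimine to an alkene.

Begin with what sits on the reacting atoms. The azimine is a chain of three nitrogens, N7, N8 and N5. N7, at one end, carries an acetyl group and a formal negative charge. N8, the middle atom, carries a methyl group and a formal positive charge. N5, at the other end, carries a methyl group and is drawn with a double bond to N8. In the alkene, C9 and C2 share the double bond. C9 carries a methyl group and a nitro group, and C2 is a methylene end with two hydrogens.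

Now the bonds. N5-C2 forms as a new bond, and N7-C9 forms as a new bond. In the same step, N5-N8 drops to a single bond, and C2-C9 drops to a single bond as well.

The product has a new five-membered ring of three nitrogens and two carbons. N7 and N8 are now neutral, and C9 is a stereocentre bearing the methyl group, the nitro group, N7 and C2.

Both barriers count from the separated molecules, at B3LYP-D3(BJ)/def2-SVP, with geometries and harmonic frequencies of that level, as ideal gases at 298.15 K and 1 atm each; in this class two molecules meet at the saddle point. The transition state computed for this step is the exo one.

A Gibbs free energy of activation adds to the electronic barrier the changes in zero-point energy, thermal enthalpy and, times minus the temperature, entropy.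

This step's barrier is 2.5 kcal/mol in electronic energy and 18.4 kcal/mol in free energy: a correction of +15.9 kcal/mol.

The entropy term alone comes to +14.9 kcal/mol: at the saddle point two molecules move as one unit, and free motion has turned into vibration.

Four in five of 198 counted steps of the class show a correction from +14.1 kcal/mol to +16.4 kcal/mol, median +15.4 kcal/mol; this step's correction lies inside that range.

An estimate for a further step of the class: its electronic barrier and 15.4 kcal/mol on top, give or take 1.3 kcal/mol; at least four counted steps in five bear that out.

Checked on this step itself: 17.9 kcal/mol from the rule, 18.4 kcal/mol from the calculation, a distance of 0.5 kcal/mol, inside the margin. On the same geometries the more reliable ωB97M-V/def2-TZVP gives this step an electronic barrier of 12.0 kcal/mol.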